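`C=[C:5]1[O:4][C:2](=O)[C@:9]1(C)C(=O)C(F)(F)F`

C9-C2 and O4-C5 are the two bonds to break in `C=[C:5]1[O:4][C:2](=O)[C@:9]1(C)C(=O)C(F)(F)F>>C=[C:5]=[C:9](C)C(=O)C(F)(F)F.O=[C:2]=[O:4]`. The step drawn here, read from left to right, is a loss of carbon dioxide from a 4-alkylidene beta-lactone to an allene.

Notes on the reactant: it has a four-membered ring of C2, O4, C5 and C9. C2 is the lactone carbonyl carbon, carrying its exocyclic oxygen and bonded to ring oxygen O4 and to C9. O4 links C2 to C5. C5 carries an exocyclic methylene through a carbon-carbon double bond and is bonded to C9. C9 is a quaternary stereocentre: besides C2 and C5 it bears a methyl group and a trifluoroacetyl group, attached through the ketone carbonyl carbon.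

Now the product side. Breaking C9-C2 and O4-C5 opens the ring into two molecules. C9-C5 rises to a double bond, and C5 now bears two double bonds, one to the methylene carbon and one to C9: that's the allene. C2-O4 rises to a double bond, and C2 now bears two double-bonded oxygens, O4 being one of them, in carbon dioxide.

Both barriers are electronic energies in the gas phase, counted from the reactant at its lowest located minimum, on geometries from B3LYP-D3(BJ)/def2-SVP. Between B3LYP-D3(BJ)/def2-SVP and B3LYP-D3(BJ)/def2-TZVP this step's barrier moves by -3.8 kcal/mol: from 40.6 kcal/mol to 36.8 kcal/mol. Computed alike, 62 steps of its class show a median move of -3.6 kcal/mol; the middle eight tenths reach from -4.0 kcal/mol to -2.8 kcal/mol: this step lies inside that span. The B3LYP-D3(BJ)/def2-TZVP barrier of a next step computed alike is estimated from its B3LYP-D3(BJ)/def2-SVP barrier by adding the class's median, and 0.8 kcal/mol is the allowance: it held in eight of ten or more of these steps. Left as they are, this step's two barriers are 3.8 kcal/mol apart; the median puts the sum at 37.0 kcal/mol, a distance of 0.2 kcal/mol: within the allowance. This step belongs to the 62 steps counted. On the same geometries the more reliable ωB97M-V/def2-TZVP gives this step a barrier of 44.5 kcal/mol.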